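I start with what is drawn. The diene is `[CH2:4]=[CH:1][C:9](=[CH2:3])CC`. C9 carries the ethyl group and sits between C1 and C3. C3 and C4 are the two methylene ends. The other molecule is `O=C1[CH:2]=[CH:5]CO1`, a five-membered lactone. C2 sits next to the carbonyl carbon. C5 sits next to the ring methylene that leads to the ring oxygen.

Now the bonds. C4-C5 forms and C3-C2 forms. C1-C9 rises to a double bond. C4-C1, C9-C3 and C5-C2 each drop to a single bond. The reacting atoms make a ring of six at the transition state, and the approach is endo. The product is `CCC1=CC[C@H]2COC(=O)[C@H]2C1`.

How high is the climb? The forecaster reasoned that the lactone carbonyl should make the ring double bond a reasonably good partner for the alkyl-bearing diene. It thought that a ring substituent at C5 would make this partner less reactive than a simple acrylate. It also expected a cost for bringing the diene into its s-cis form. For the reaction energy, the forecaster reasoned that the trade of two pi bonds for two sigma bonds should release much energy.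

I need a convention: barriers are counted from the separated molecules; unless something else is named they are given in electronic energy, in the gas phase, at ωB97M-V/def2-TZVP//B3LYP-D3(BJ)/def2-SVP. The saddle point then has a barrier in electronic energy above the separated molecules at ωB97M-V/def2-TZVP//B3LYP-D3(BJ)/def2-SVP in the gas phase that comes to 19.1 kcal/mol. On the barrier, the blind forecast of 18.5 kcal/mol for the barrier in electronic energy above the separated molecules at ωB97M-V/def2-TZVP//B3LYP-D3(BJ)/def2-SVP in the gas phase was 0.6 kcal/mol too low, which counts as a hit. The blind forecast of -38.0 kcal/mol for the reaction energy in electronic energy between the separate, relaxed molecules of the two sides at ωB97M-V/def2-TZVP//B3LYP-D3(BJ)/def2-SVP in the gas phase was 6.4 kcal/mol too high.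

That is one way to quote the barrier. I go on through the kinds of energy. With the vibrations at rest counted in, going from electronic energy to electronic energy with zero-point energy at B3LYP-D3(BJ)/def2-SVP in the gas phase raises the barrier, counted from the separated molecules, by 1.6 kcal/mol. Next, going from electronic energy to enthalpy at B3LYP-D3(BJ)/def2-SVP in the gas phase moves the barrier, counted from the separated molecules, by 0.9 kcal/mol, which counts as about the same. For the free energy, going from electronic energy to free energy (harmonic, 1 atm) at B3LYP-D3(BJ)/def2-SVP in the gas phase raises the barrier, counted from the separated molecules, by 14.3 kcal/mol. With the low modes treated differently, going from electronic energy to free energy (low modes after Grimme, 1 atm) at B3LYP-D3(BJ)/def2-SVP in the gas phase raises the barrier, counted from the separated molecules, by 15.2 kcal/mol.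

The standard state remains. For dissolved species, a free energy refers each one to a fixed unit concentration and not to a fixed gas pressure. Quoted that way, I end at a barrier in free energy (low modes after Grimme, 1 M) above the separated molecules at ωB97M-V/def2-TZVP//B3LYP-D3(BJ)/def2-SVP in the gas phase that comes to 32.4 kcal/mol.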